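`C[C-:9]=[N+:1]=[C:2](N)CO.[CH4:3]`

Student: When methane adds across `C[C-:9]=[N+:1]=[C:2](N)CO`, what happens to the bonds along the way, and how high is the hill?

Tutor: Begin with the ring of atoms in which the bonds change. It has five members: C9, N1, C2, H3 and C3. Three of them, C9, N1 and C2, are a chain inside the one reactant, written with labels as `C[C-:9]=[N+:1]=[C:2](N)CO`. C9 carries the formal negative charge and a methyl group, N1 carries the formal positive charge, and C2 bears an amino group and a hydroxymethyl group. The other two ring atoms, C3 and H3, come from methane, `[CH4:3]`.

Now compare with the product, `C[C:9](=[N:1][CH:2](N)CO)[CH3:3]`. The methyl carbon of methane ends up on C9, so C3-C9 forms. The hydrogen ends up on C2, so C2-H3 forms. Methane has given up that hydrogen, so C3-H3 breaks. The formal charges of the chain are gone in the product, and C2-N1, drawn double in the reactant, drops to a single bond.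

That leaves the questions which the drawings cannot answer. Does the change take place in one go or with a stop on the way? Where on the path is the top of the hill, and how high is it? Where do the three bonds stand at the top, and where at the end?

Two conventions come before the numbers. For energies, unless something else is named, an energy here is an electronic energy at B3LYP-D3(BJ)/def2-SVP in the gas phase, and a barrier is counted from the complex of the two partners. For the bonding, the charges are IAO charges and the bond orders are of Wiberg's kind, in the IAO basis.

On the question of a stop on the way, the calculation finds that the path has a single stage.

Then walk up to the summit and look at H3, which sits between C3 and C2, and at the gap between C3 and C9. According to the calculation, 36% into the stretch of the path in which the bonds change, the electronic energy at B3LYP-D3(BJ)/def2-SVP in the gas phase stands at 41.7 kcal/mol above the complex of the two partners; C3-C9 is 2.40 Å long (bond order 0.32), C2-H3 is 1.39 Å long (0.43), C3-H3 is 1.38 Å long (0.52). This is the saddle point itself: the transition state comes at 36% of the stretch of the path in which the bonds change. As for its character, judged by how far the bond changes have come, the transition state is central.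

Now the height of the hill. The calculation gives a barrier of 41.7 kcal/mol in electronic energy above the complex of the two partners at B3LYP-D3(BJ)/def2-SVP in the gas phase. An energy at a second level on the same geometry gives a barrier of 43.6 kcal/mol in electronic energy above the complex of the two partners at ωB97M-V/def2-TZVP//B3LYP-D3(BJ)/def2-SVP in the gas phase.

You also asked how each bond moves. The calculation marks a midpoint for every one of them. For the new carbon-carbon bond, C3-C9 reaches half of its change at 43% of the stretch of the path in which the bonds change. For the hydrogen, C2-H3 reaches half of its change at 37% of that stretch, and C3-H3 reaches half of its change at 37% of that stretch.

Finally go to the far end of the stretch. Look at whether H3 has settled on C2, what remains between H3 and C3, and what distance still separates C3 from C9. The calculation finds that 99% into the stretch of the path in which the bonds change, the electronic energy at B3LYP-D3(BJ)/def2-SVP in the gas phase stands at -7.8 kcal/mol above the complex of the two partners; C3-C9 is 1.86 Å long (bond order 0.90), C2-H3 is 1.08 Å long (0.90), C3-H3 is 2.04 Å long (0.02).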